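We start with the frontier orbitals of the two molecules on the board: `Cl[C:3]([CH:8]=[CH2:4])=[CH2:9].C1CC[C:2](=[S:7])CC1>>Cl[C:3]1=[CH:8][CH2:4][S:7][C:2]2(CCCCC2)[CH2:9]1`. Partner A is `[CH2:4]=[CH:8][C:3](=[CH2:9])Cl`, which bears C3, C4, C8 and C9, and partner B is `[S:7]=[C:2]1CCCCC1`, which bears C2 and S7. For partner A the calculation has the HOMO of partner A at -6.7 eV at B3LYP-D3(BJ)/def2-SVP and the LUMO of partner A at -1.3 eV at B3LYP-D3(BJ)/def2-SVP. Partner B comes with the HOMO of partner B at -5.7 eV at B3LYP-D3(BJ)/def2-SVP and the LUMO of partner B at -1.8 eV at B3LYP-D3(BJ)/def2-SVP. Which pairing of orbitals across the two molecules lies closer in energy? Here the gap from the HOMO of partner A to the LUMO of partner B at B3LYP-D3(BJ)/def2-SVP, 4.9 eV, is larger than the gap from the HOMO of partner B to the LUMO of partner A at B3LYP-D3(BJ)/def2-SVP, 4.5 eV.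

The step drawn here, read from left to right, is a hetero-Diels-Alder reaction of a diene with a thiocarbonyl compound.

Now let us read the drawing. Two bonds form, C9-C2 and C4-S7. C3-C8 rises to a double bond, while C9-C3, C8-C4 and C2-S7 each drop to a single bond. The product as drawn carries a new six-membered ring with one sulfur atom in it. The chlorine sits on C3, and C2 is a ring carbon of partner B. Does the path stop at an intermediate, how far have the new bonds come at the saddle point, and how high is the climb?

The path runs in one stage. The optimised saddle point has a single imaginary frequency of 339i cm-1 and 2.26 Å for C9-C2 and 2.61 Å for C4-S7 at the transition state. At the product end of the path we find a C9-C2 distance of 1.55 Å at the product end of the path and a C4-S7 distance of 1.85 Å. The charges are IAO charges and the bond orders are of Wiberg's kind, in the IAO basis, at B3LYP-D3(BJ)/def2-SVP. On that measure, the two forming bonds have made 31% of their change in bond order on average at the transition state. The saddle point is early.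

Which partner gives electrons on the way to the saddle point? In the calculation, S7 carries -0.09 e on S7 at the reactant end of the path and -0.14 e on S7 at the transition state. On the other partner, C9 carries -0.31 e on C9 at the reactant end of the path and -0.28 e on C9 at the transition state.

Now for the energies. Energies are given in electronic energy at ωB97M-V/def2-TZVP//B3LYP-D3(BJ)/def2-SVP in the gas phase and a barrier is counted from the separated molecules, unless something else is named. How high is the climb? The calculation gives a 13.0 kcal/mol barrier at ωB97M-V/def2-TZVP//B3LYP-D3(BJ)/def2-SVP in the gas phase, in electronic energy, above the separated molecules. What does it cost to bend each partner into shape? Here the electronic distortion energy of partner B at B3LYP-D3(BJ)/def2-SVP in the gas phase, 8.6 kcal/mol, is smaller than that of partner A, 13.3 kcal/mol. The 13.3 kcal/mol of electronic energy to distort partner A, the 8.6 kcal/mol of electronic energy to distort partner B and the electronic interaction energy of -15.6 kcal/mol between them add up to the barrier of 6.3 kcal/mol in electronic energy above the separated molecules at B3LYP-D3(BJ)/def2-SVP in the gas phase. Where does the step end? It ends with a -41.8 kcal/mol reaction energy at ωB97M-V/def2-TZVP//B3LYP-D3(BJ)/def2-SVP in the gas phase, in electronic energy, between the separate, relaxed molecules of the two sides.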